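`C#CC[C:2](=[O:9])[C:6](C)=O`

The bond to make is C6-O9 and the bond to break is C2-C6, and the drawing carries both: `C#CC[C:2](=[O:9])[C:6](C)=O>>C#CC/[C-:2]=[O+:9]/[C:6](C)=O`. In this step a carbon-oxygen bond forms and a carbon-carbon bond breaks; the steps of its class, steps that start from one molecule, taken from two public data sets and computed anew, all share this pattern of bonds between the same elements. The sorting looks at the changing bonds and at which of them share an atom, at nothing beyond in the molecule; the members hold up to 9 non-hydrogen atoms.

On the left stands an open-chain compound of six carbons: a terminal alkyne, a methylene, then two ketone carbonyls side by side, capped by a methyl. C2 is the carbonyl carbon next to the methylene, and its oxygen is O9. C6 is the neighbouring carbonyl carbon; with its methyl and its own oxygen it makes up an acetyl group, held on C2 through C2-C6. The oxygen that has to take up C6 is O9, which stands on the very carbon C6 has to leave. At the saddle point, C2, C6 and O9 form a ring of three atoms. In the product the acetyl group stands on O9 through the new bond C6-O9, and C2 carries no bond to C6. O9 bears a formal positive charge and has carbon on both sides. C2 bears a formal negative charge, carries no hydrogen, and its one substituent is the methylene that leads to the alkyne.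

On geometries from B3LYP-D3(BJ)/def2-SVP throughout: electronic energies in the gas phase, with barriers from the minimum at the reactant end of the path. +1.8 kcal/mol: by so much this step's barrier moves from B3LYP/def2-SVP, 63.9 kcal/mol, to B3LYP-D3(BJ)/def2-SVP, 65.7 kcal/mol. Of its class 46 steps are computed alike: for them that move has a median of +0.4 kcal/mol, and eight of ten lie between -0.1 kcal/mol and +0.8 kcal/mol: this step lies over the upper end of that span. The class's median move is small, +0.4 kcal/mol, so it is the allowance that counts; what carries over to a next step computed alike is the barrier at B3LYP/def2-SVP plus the class's median, with an allowance of 0.5 kcal/mol, as an estimate of the barrier at B3LYP-D3(BJ)/def2-SVP: it held in eight of ten or more of these steps. Left as it stands, this step's 63.9 kcal/mol at B3LYP/def2-SVP lies 1.8 kcal/mol from its barrier at B3LYP-D3(BJ)/def2-SVP; with the median added the sum reads 64.3 kcal/mol and misses by 1.4 kcal/mol: outside the allowance. The 46 steps counted include this step.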